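Let us put the structures on the board. The nitrone `CC(=O)/[CH:3]=[N+:4](/C)[O-:2]` carries an acetyl group on C3 and a methyl group on N4, and it meets two alkenes, `CO[C:8](C)=[CH2:5]` and `C[C:8](CO)=[CH2:5]`. Each alkene has a methylene end, C5, and a methyl group on C8. The one change sits on C8 itself: the methoxy member has an oxygen bonded directly to C8, and the hydroxymethyl member has a carbon there that bears the hydroxyl group. We draw the methoxy reaction in full: `CC(=O)/[CH:3]=[N+:4](/C)[O-:2].CO[C:8](C)=[CH2:5]>>CO[C@:8]1(C)[C@@H:3](C(C)=O)[N:4](C)[O:2][CH2:5]1`. C3-C8 forms and O2-C5 forms, and C8 is an atom that gains a bond. The ring of the product holds five atoms.

What would one expect from these drawings alone? The forecaster reasoned that the methoxy oxygen would donate into the double bond and make C5 the nucleophilic end. The forecaster argued that C3 would pair naturally with that end, and that joining C3 to C8 would work against the polarization. The forecaster pictured the hydroxymethyl alkene as a simple one with no such mismatch. It expected the hydroxyl hydrogen to reach the nitrone oxygen or the acetyl oxygen and steady the transition state. The forecaster concluded that the hydroxymethyl member would have the lower barrier, and it guessed a size for the gap.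

The level is ωB97M-V/def2-TZVP//B3LYP-D3(BJ)/def2-SVP in the gas phase, the energies are given in electronic energy and a barrier is counted from the separated molecules, unless something else is named. The blind forecast that the hydroxymethyl member would have the lower barrier holds: the barrier in electronic energy above the separated molecules at ωB97M-V/def2-TZVP//B3LYP-D3(BJ)/def2-SVP in the gas phase for the methoxy member, 21.2 kcal/mol, is higher than that for the hydroxymethyl member, 15.7 kcal/mol. The blind forecast of 3.0 kcal/mol for the gap by which the hydroxymethyl member would lie below the other, both barriers taken in electronic energy above the separated molecules at ωB97M-V/def2-TZVP//B3LYP-D3(BJ)/def2-SVP in the gas phase, came out 2.5 kcal/mol too small. Going from the methoxy group to the hydroxymethyl group on C8, the barrier in electronic energy above the separated molecules at ωB97M-V/def2-TZVP//B3LYP-D3(BJ)/def2-SVP in the gas phase of the hydroxymethyl member lies 5.5 kcal/mol below that of the methoxy member.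

Now we look at each transition state. We take C3-C8 now, at the carbon that carries the change. The two structures give C3-C8 measuring 2.26 Å at the transition state of the methoxy member and C3-C8 measuring 2.23 Å at the transition state of the hydroxymethyl member. Then comes O2-C5, at the methylene end, with O2-C5 measuring 1.95 Å at the transition state of the methoxy member and O2-C5 measuring 1.98 Å at the transition state of the hydroxymethyl member.

How far have these bonds come? Bond orders are Wiberg bond orders in the IAO basis, at B3LYP-D3(BJ)/def2-SVP. The two members are about the same in the share of its change in bond order that C3-C8 has made and the share of its change in bond order that O2-C5 has made, all at the transition state. Along the path, the transition state is central in both members.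

At the product end, the reaction energy in electronic energy between the separate, relaxed molecules of the two sides at ωB97M-V/def2-TZVP//B3LYP-D3(BJ)/def2-SVP in the gas phase for the hydroxymethyl member, -33.0 kcal/mol, is lower than that for the methoxy member, -25.7 kcal/mol. One last look at the barriers: the barrier in electronic energy above the separated molecules at B3LYP-D3(BJ)/def2-SVP in the gas phase for the hydroxymethyl member, 10.4 kcal/mol, is lower than that for the methoxy member, 15.2 kcal/mol.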